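`CC(=O)OC[C:2]1=[C:4](C)[O:7][C:8](=[O:1])[C:10]1=[O:6]`

What sits on the reacting atoms here? You have a five-membered ring with two neighbouring carbonyl carbons, C8 and C10: C8 carries O1 and is bonded to the ring oxygen O7, and C10 carries O6 and is bonded to C2. C2 bears a methylene group that carries an acetate ester, and C4, its partner in the ring double bond, bears a methyl group and O7. Here is the reaction as drawn: `CC(=O)OC[C:2]1=[C:4](C)[O:7][C:8](=[O:1])[C:10]1=[O:6]>>CC(=O)OC[C:2]([C:4](C)=[O:7])=[C:10]=[O:6].[C-:8]#[O+:1]`. The step drawn here, read from left to right, is a loss of carbon monoxide from a furan-2,3-dione to an alpha-oxoketene. Which bonds break? Two of them, O7-C8 and C8-C10, and you can see that both belong to C8. That carbon leaves with O1 as carbon monoxide, drawn with a triple bond, a formal negative charge on carbon and a formal positive charge on oxygen. What becomes of the other ring atoms? C2-C4 drops to a single bond. C4-O7 rises to a double bond, and O7 ends as the ketone oxygen on C4. C10-C2 rises to a double bond, and C2, C10 and O6 form the ketene unit of the open chain. Barriers are told in electronic energy, at B3LYP-D3(BJ)/def2-SVP; a barrier is counted from the reactant at its lowest located minimum; every structure stays as optimised in the gas phase; a solvent model changes the energy alone. For this step the calculation gives a barrier of 34.1 kcal/mol in a conductor-like polarizable continuum model of acetonitrile and of 35.4 kcal/mol in the SMD (solvation model based on density) continuum model of acetonitrile, a shift of +1.3 kcal/mol with the change of model. Across the 368 steps counted in this class, the barrier shifts by a median of +1.2 kcal/mol, in eight of ten steps by +0.9 kcal/mol to +1.5 kcal/mol; this step, itself counted, lies within that span. Where a further step of this class comes in, the barrier in the conductor-like model of acetonitrile plus 1.2 kcal/mol serves as the estimate of the one in the SMD model of acetonitrile; that estimate has a margin of 0.3 kcal/mol (so far does the span reach from its median); such a margin leaves each model's own error aside. With this step's own numbers the rule reads 34.1 kcal/mol plus 1.2 kcal/mol, or 35.3 kcal/mol, beside 35.4 kcal/mol computed in the SMD model of acetonitrile, and that leaves 0.1 kcal/mol, inside the margin; the barrier in the conductor-like model of acetonitrile, left as it is, lies 1.3 kcal/mol from the value computed in the SMD model of acetonitrile.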